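The case discussed in this section is the addition of `[CH:1]#[N+:2][NH-:5]` to `C/[CH:6]=[CH:8]\C#N`, which gives `C[C@H:6]1[CH:1]=[N:2][NH:5][C@H:8]1C#N`. The drawn structures already tell a good deal. In the three-atom partner, C1 is a terminal carbon that bears one hydrogen and is drawn with a triple bond to N2. N2 carries the formal positive charge, and N5, at the other end, carries one hydrogen and the formal negative charge. In the alkene partner, C6 bears a methyl group and C8 bears a cyano group, and the two substituents stand on the same side of the double bond as drawn. The product is a ring of five atoms in which the methyl-bearing carbon is joined to C1 and the cyano-bearing carbon is joined to N5.

The list of changes can be read off directly. C1-C6 forms, and N5-C8 forms. C1-N2 is drawn triple in the reactant and double in the product. C6-C8 drops to a single bond. The formal charges on N2 and N5 are gone in the product, and both carbons of the former alkene have become stereocentres.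

The drawings leave several matters open. Does the path pass through an intermediate, or does it run through without one? Where on the path does the transition state lie? How far has each of the two new bonds come at given points of the path? How high is the barrier? These questions are taken up by following the computed path from the reactant end to the product end.

Two conventions are needed for this. As to energies, unless something else is named, an energy here is an electronic energy at B3LYP-D3(BJ)/def2-SVP in the gas phase, and a barrier is counted from the complex of the two partners. As to bonding, the bond orders are of Wiberg's kind, in the IAO basis.

On the overall form of the profile, the path runs in one stage. What remains is to see how the two contacts C1-C6 and N5-C8 stand along the way.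

The place to look on the reactant side is the pair of separations between the ends of the two partners. In the calculation, 25% into the stretch of the path in which the bonds change, the electronic energy at B3LYP-D3(BJ)/def2-SVP in the gas phase stands at 9.9 kcal/mol above the complex of the two partners; C1-C6 is 2.34 Å long (bond order 0.21), N5-C8 is 2.57 Å long (0.13).

The next matter is the location of the saddle point itself: the transition state comes at 33% of the stretch of the path in which the bonds change, and judged by how far the bond changes have come, the transition state is early.

Beyond the saddle point the same two contacts are again the thing to inspect, together with the energy. Here, 50% into the stretch of the path in which the bonds change, the electronic energy at B3LYP-D3(BJ)/def2-SVP in the gas phase stands at 5.8 kcal/mol above the complex of the two partners; C1-C6 is 1.96 Å long (bond order 0.59), N5-C8 is 2.35 Å long (0.37).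

A finer statement on each new bond comes from the position at which its change reaches the midpoint. For the carbon-carbon contact, C1-C6 is half changed at 44% of the stretch of the path in which the bonds change. For the nitrogen-carbon contact, N5-C8 is half changed at 59% of that stretch.

The height of the profile remains. The path's own saddle point corresponds to a barrier of 10.6 kcal/mol in electronic energy above the complex of the two partners at B3LYP-D3(BJ)/def2-SVP in the gas phase. A single-point evaluation on the same geometries yields a barrier of 11.7 kcal/mol in electronic energy above the complex of the two partners at ωB97M-V/def2-TZVP//B3LYP-D3(BJ)/def2-SVP in the gas phase.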